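What could the forecaster see, and what could it not see? You get the same view: the structures, the bonds that change, the level and the medium, and no number from any calculation. Here is the reaction as drawn: `c1c(ccc(c1)OC)S(N1Cc2cc(N)ccc2C[C@H]1C(=O)[C@](OCC(F)(F)F)([O-:6])[NH+:2]1CCCC1)(=O)=O.c1[nH:8][c:4](=[O:1])ccc1>>[N:2]1([C@](C(=O)[C@H]2N(Cc3c(ccc(c3)N)C2)S(c2ccc(cc2)OC)(=O)=O)([OH:6])OCC(F)(F)F)CCCC1.c1[c:4]([n:8]ccc1)[OH:1]`. The change drawn is a proton relay by way of 2-pyridone which converts a zwitterionic tetrahedral adduct into the neutral one.

Read the labels with care. In the substrate, N2 is the ring nitrogen with the formal positive charge, and it bears H2. O6 carries the formal negative charge on the neighbouring carbon. In the pyridone, N8 bears H8, and O1 is doubly bonded to C4. On the right of the arrow, the former H8 sits on O6 and the former H2 sits on O1. Which bonds must change? O6-H8 and H2-O1 form, while N2-H2 and N8-H8 break.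

What would you make of this? The forecaster reasoned that the charge-separated substrate is poorly stabilised. It thought that neutralising it should release far more energy than the pyridone's move to its hydroxy tautomer costs. The step should therefore be strongly downhill. The forecaster judged that two tight contacts between the molecules should leave a low barrier.

The forecaster then turned to the two hydrogens on the pyridone's side. The alkoxide oxygen was thought to be a good enough base to pull H8 off N8. The forecaster reasoned that the pyridone carbonyl is a poor base until N8 has lost that proton. H8 should therefore move first, and H2 should come behind it as O1 gains negative charge. The forecaster pictured N8-H8 clearly stretched, with H8 near the midpoint but slightly nearer N8. The forecaster expected the H2-O1 contact to stay longer, because H2 should remain mostly bound to N2.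

Now for the calculation. The source of both geometries and energies is OrbMol v2, which is a neural network potential. For what comes next, numbers mean gas-phase electronic energy, measured from the minimum on the reactant side, if nothing else is said; at the start of the path the molecules lie together as one complex.

How does the energy balance stand? The step shows a -0.6 kcal/mol reaction energy, between the two end minima, where the products lie together as one complex. At this level, and between these minima, the step is less downhill than the forecaster expected. And how high is the climb? The computation returns a barrier of 4.6 kcal/mol. The blind forecast of 3.0 kcal/mol for the barrier came out 1.6 kcal/mol too low. The path started from one initial conformer.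

Now look inside the transition state, beginning at the substrate. At O6 you find O6-H8 measuring 1.14 Å at the saddle point, beside an O6-H8 distance of 1.00 Å in the path's last minimum. At N2 you find N2-H2 of length 1.05 Å at the reactant end of the path and N2-H2 measuring 1.11 Å in the transition structure. GFN2-xTB supplied the bond orders, of Wiberg's kind. With that meaning in hand, the saddle point has an O6-H8 bond order of 0.52 in the transition structure and an N2-H2 bond order of 0.65. Inside the pyridone, the same structure has an O1-C4 bond order of 1.39.

What about N8-H8, where the pyridone gives up its proton? Here you read an N8-H8 bond order of 0.34. The optimised structures have N8-H8 at 1.05 Å at the path's start and N8-H8 measuring 1.37 Å in the transition state. The guess of 1.25 Å for N8-H8 was 0.12 Å too short.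

One bond remains, the new one at O1. The saddle point has an H2-O1 bond order of 0.22. Its lengths come to H2-O1 measuring 1.01 Å at the path's end and H2-O1 measuring 1.44 Å in the transition structure. The guess of 1.40 Å for H2-O1 ended up 0.04 Å too short. The potential stands in for ωB97M-V with def2-TZVPD. A shift fitted to DFT on steps of this kind lowered the energy of the saddle point by three tenths of a kcal/mol.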